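Let us start with what the drawing shows. Partner A is `CC(=O)[C:4]#[N+:3][O-:8]`, which bears N3, C4 and O8, and partner B is `[CH2:5]=[CH:2]C(F)(F)F`, which bears C2 and C5. On partner A an acetyl group sits on C4, and C4 is joined to N3, which carries the formal positive charge, with the formally negative O8 at the far end. On partner B a trifluoromethyl group sits on C2, and C5 is a plain methylene end. The whole step is `CC(=O)[C:4]#[N+:3][O-:8].FC(F)(F)[CH:2]=[CH2:5]>>CC(=O)[C:4]1=[N:3][O:8][CH2:5][C@H:2]1C(F)(F)F`.

Which bonds have to change? C4-C2 forms and O8-C5 forms, so a ring closes that holds C4, N3, O8, C5 and C2. In the product the acetyl group and the trifluoromethyl group end up on neighbouring ring carbons.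

What would one say from the structures alone? The forecaster reasoned that the acetyl group makes the carbon end of the dipole its more electrophilic site. It reasoned that groups pulling electrons on both partners weaken the match between them, so the barrier should be somewhat raised against a simple alkene. The forecaster expected both new bonds to be made in one event but unevenly. It thought the carbon-carbon contact would develop more than the carbon-oxygen contact, and that the oxygen contact would be the longer of the two.

Now we go to the saddle point, where the reacting atoms form a ring of five atoms. The optimised structure has lengths of 2.19 Å for C4-C2 and 2.40 Å for O8-C5 at the transition state. For the carbon-carbon distance, the forecast of 2.15 Å for C4-C2 came out 0.04 Å too short, which counts as a hit. The forecast of 2.35 Å for O8-C5 came out 0.05 Å too short, which counts as a hit.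

How far has each new bond come? A word on terms: by bond order is meant the Wiberg bond order in the IAO basis, by charge the IAO charge, at B3LYP-D3(BJ)/def2-SVP. We find C4-C2 has made 28% of its change in bond order at the transition state, and O8-C5 has made 22% of its change in bond order. On the question of which contact is further, the blind forecast that C4-C2 would be further along than O8-C5 at the transition state has the numbers leaning in its favour: they put C4-C2 ahead, though not by enough on every measure for a firm call. Where between the two ends does this point lie? This is an early transition state, and the path has a single stage.

What does it cost to bend each partner into shape? Before any energy we fix the convention: the level is ωB97M-V/def2-TZVP//B3LYP-D3(BJ)/def2-SVP in the gas phase and the energies are given in electronic energy with zero-point energy, unless something else is named; a barrier is counted from the complex of the two partners. In the calculation, the electronic distortion energy of partner B at B3LYP-D3(BJ)/def2-SVP in the gas phase, 4.0 kcal/mol, is smaller than that of partner A, 17.4 kcal/mol.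

How high is the climb itself? The calculation gives a 15.6 kcal/mol barrier in electronic energy with zero-point energy above the complex of the two partners at ωB97M-V/def2-TZVP//B3LYP-D3(BJ)/def2-SVP in the gas phase. Turning to the height, the blind forecast of 15.0 kcal/mol for the barrier in electronic energy with zero-point energy above the complex of the two partners at ωB97M-V/def2-TZVP//B3LYP-D3(BJ)/def2-SVP in the gas phase came out 0.6 kcal/mol too low, which counts as a hit. And where does the step end? At the isoxazoline ring `CC(=O)C1=NOC[C@H]1C(F)(F)F` we arrive with a reaction energy in electronic energy with zero-point energy between the minima at the two ends of the path at ωB97M-V/def2-TZVP//B3LYP-D3(BJ)/def2-SVP in the gas phase that comes to -44.0 kcal/mol.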